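In `[NH:9]=[CH2:6].[H]/N=[C:1](O)/[CH:8]=N/[H]>>[H]/N=[C:1](\O)[CH2:6][NH:9]/[CH:8]=N\[H]`, C6-C1 forms, N9-C8 forms and C1-C8 breaks. A class here gathers steps in which the same bonds change; in this step a carbon-carbon bond forms, a carbon-nitrogen bond forms, a carbon-carbon bond breaks and a carbon-nitrogen double bond becomes a single bond; its fellow members are steps that start from two molecules, from a public data set, recomputed here. In the steps of one class the same bonds change and the same ones share an atom; the members have at most 10 non-hydrogen atoms.

What does each molecule bring to these bonds? The first is an imine of two heavy atoms: C6 is a methylene carbon, N9 carries one hydrogen, and a double bond joins them.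

And the second? It is a two-carbon chain held by the single bond between C1 and C8. C1 carries a hydroxyl group and an imino group, a doubly bound nitrogen with one hydrogen. C8 carries one hydrogen and a second imino group of the same kind.

What becomes of the double bond of the imine? C6-N9 drops to a single bond. At the saddle point the reacting atoms C1, C6, N9 and C8 form a ring of four atoms.

What is new in the product? It is an open chain in which the two atoms of the imine now link the former neighbours C1 and C8. C1 bears the hydroxyl group, its imino group and C6. C6 is a methylene group bound to C1 and N9. N9 bears one hydrogen, C6 and C8. C8 bears one hydrogen, its imino group and N9.

Counted from the separated molecules: electronic energies, gas phase, geometries from B3LYP-D3(BJ)/def2-SVP throughout.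

This step's barrier is 73.7 kcal/mol at M06-2X/def2-TZVP and 75.1 kcal/mol at ωB97M-V/def2-TZVP: it moves by +1.4 kcal/mol. Of its class 44 steps are computed alike: for them that move has a median of +0.6 kcal/mol, and eight of ten lie between -0.8 kcal/mol and +1.2 kcal/mol: this step lies over the upper end of that span. The class moves by +0.6 kcal/mol in the median, by less than its allowance; on a single step the median may help or not; the barrier at ωB97M-V/def2-TZVP of a next step computed alike is estimated by its barrier at M06-2X/def2-TZVP with the class's median added, give or take 1.4 kcal/mol: the sum lay that near in eight of ten or more of the steps counted. Taken as it is, this step's barrier at M06-2X/def2-TZVP misses the one at ωB97M-V/def2-TZVP by 1.4 kcal/mol; the sum with the median, 74.3 kcal/mol, is 0.8 kcal/mol off, within the allowance; that allowance is the span's longer side from the median: a step can lie beyond the end nearer the median and within the allowance. This step is itself among the 44 steps counted.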